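What must change at the reacting atoms of `c1cc(/[CH:8]=[CH:6]\[CH2:9][O:1][CH:3]=[CH2:2])ccn1>>c1cc([C@H:8]([CH2:2][CH:3]=[O:1])[CH:6]=[CH2:9])ccn1`, where C2-C8 has to be made and O1-C9 has to be broken, and what barrier does the step carry? As drawn, from left to right, this step is a Claisen-type [3,3]-sigmatropic rearrangement of an allyl vinyl or allyl aryl ether, sulfide or amine. The reactant is an ether whose oxygen, O1, joins two carbon chains. On one side of O1 stands a vinyl group: C3 bears one hydrogen and is double-bonded to the terminal methylene carbon C2. On the other side stands the methylene carbon C9, which bears two hydrogens and is bonded to C6. C6 bears one hydrogen and is double-bonded to C8, and C9 and the pyridine ring are drawn cis across this double bond. C8 bears one hydrogen and the pyridine ring, attached through the ring carbon opposite the ring nitrogen. The atoms of the pyridine ring carry no labels and take part in none of the bond changes. C2-C8 forms, joining the vinyl end to the carbon that bears the pyridine ring, and O1-C9 breaks, cutting the ether. C3-O1 rises to a double bond and C2-C3 drops to a single bond. C9-C6 rises to a double bond and C6-C8 drops to a single bond. In the calculation, the transition state holds C2, C3, O1, C9, C6 and C8 in a ring of six atoms, in a boat shape. The product is an aldehyde with its carbonyl at C3, which bears one hydrogen and the methylene carbon C2. C8 is now a stereocentre, as drawn, bearing hydrogen, the pyridine ring, C2 and a vinyl group whose terminal carbon is C9. Barriers from the reactant at its lowest located minimum, in electronic energy, in the gas phase, on geometries optimised at B3LYP-D3(BJ)/def2-SVP. The barrier of this step: 33.9 kcal/mol at B3LYP-D3(BJ)/def2-SVP; 32.1 kcal/mol at B3LYP-D3(BJ)/def2-TZVP; the move, -1.8 kcal/mol. Eight of ten of the 2,091 steps of its class computed alike show a move between -2.2 kcal/mol and -0.1 kcal/mol, with a median of -1.3 kcal/mol: this step lies inside that span. In eight of ten or more of these steps the class's median, added to the barrier at B3LYP-D3(BJ)/def2-SVP, gave the barrier at B3LYP-D3(BJ)/def2-TZVP to within 1.2 kcal/mol: on a next step of the class computed alike allow for that much. For this step too the sum came within the allowance: 32.6 kcal/mol, 0.5 kcal/mol from its barrier at B3LYP-D3(BJ)/def2-TZVP.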